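The reactant `C=[C:6]1[CH-:7][C@H:8](C)[N+:2]1(N)N` is a four-membered ring built from N2, C6, C7 and C8. As drawn, N2 bears a positive formal charge and two amino groups, C7 bears a negative formal charge, C8 bears a methyl group, and C6 carries a methylene group outside the ring. The product `C=[C:6](/[CH:7]=[CH:8]\C)[N:2](N)N` is an open chain. N2 remains attached to C6 and keeps its two amino groups, and neither formal charge is left in the drawing.

Reading one drawing against the other, a single bond is lost: N2-C8 breaks, and with it the ring opens. C7-C8 rises to a double bond, with the methyl group on C8 at the end of the chain. The atoms involved are those of the ring itself, so the reacting atoms form a ring of four atoms at the transition state. One molecule goes in and one comes out, and the two charged centres of the reactant lie on opposite corners of the ring that is opened.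

How high is the climb to the point where N2 and C8 part? For the energies that follow, the level is ωB97M-V/def2-TZVP//B3LYP-D3(BJ)/def2-SVP in the gas phase and the energies are given in electronic energy, unless something else is named; a barrier is counted from the minimum at the reactant end of the path. For this ring opening the calculation finds a 13.4 kcal/mol barrier in electronic energy above the minimum at the reactant end of the path at ωB97M-V/def2-TZVP//B3LYP-D3(BJ)/def2-SVP in the gas phase. The open chain lies at a reaction energy of -49.5 kcal/mol in electronic energy between the minima at the two ends of the path at ωB97M-V/def2-TZVP//B3LYP-D3(BJ)/def2-SVP in the gas phase. On the position of the saddle point along the path, the transition state is early.

What could have been said about this barrier beforehand, from related reactions alone? That depends on what the related reactions are and how they were counted.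

The members of the class share this much: N2-C8 breaks, and C7-C8 and C6-C7 change their bond order, from one reactant molecule, in the RGD1 data set, computed anew at B3LYP-D3(BJ)/def2-SVP. Nothing else is shared by rule. The numbers of the class are counted over 33 of the reactions of this class from the RGD1 data set that we have computed anew, drawn by lot, each with a path of our own that joins its two ends.

Over this sample the anchor is a median barrier of the class of 10.2 kcal/mol in electronic energy above the minimum at the reactant end of the path. The bottom of the distribution is marked by a 10th-percentile barrier of the class of 7.0 kcal/mol. The sample also yields a median reaction energy of the class of -50.7 kcal/mol in electronic energy. These figures describe a distribution; they are not this reaction's own values.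

Applied to the present case, the class card's estimate of 10.2 kcal/mol for the barrier in electronic energy above the minimum at the reactant end of the path at ωB97M-V/def2-TZVP//B3LYP-D3(BJ)/def2-SVP in the gas phase, made without this reaction, came out 3.2 kcal/mol too low. How reliable is such an estimate across the sample? The count yields a mean absolute error of 2.7 kcal/mol for the card's own estimate of the barrier in electronic energy (the median of the other members), each member left out in turn.

The same procedure can be applied to the geometry of the saddle point, where the question is how far N2 and C8 have separated. The sample shows a median N2-C8 length of 1.83 Å at the transition states of the class, bracketed by a 10th-percentile N2-C8 length of 1.73 Å and a 90th-percentile N2-C8 length of 1.93 Å. The optimised saddle point of this reaction has N2-C8 measuring 1.91 Å at the transition state. For this length, the class card's estimate of 1.83 Å for N2-C8 at the transition state, made without this reaction, came out 0.08 Å too short.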